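`C[CH2:9][OH:1].COC(=O)OC[C:4](C)=[O:2]`

Start with the two reacting carbons as drawn. C9 carries a methyl group, the oxygen O1 and the hydrogen H9, along with one more hydrogen, and O1 holds H1. C4 is a ketone carbon: it carries a methyl group and a methylene group, and it is double-bonded to O2. That methylene group leads through an oxygen to a methyl carbonate group. The whole step reads `C[CH2:9][OH:1].COC(=O)OC[C:4](C)=[O:2]>>C[CH:9]=[O:1].COC(=O)OC[C@H:4](C)[OH:2]`. The step drawn here, read from left to right, is an uncatalysed transfer of two hydrogens from an alcohol to a carbonyl group.

On the right, the former H9 sits on C4 and the former H1 sits on O2. So H9-C4 and H1-O2 form, while H9-C9 and O1-H1 break. C9-O1 rises to a double bond, and C4-O2 drops to a single bond.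

The forecaster pictured H9 going over as a hydride and H1 as a proton. The forecaster expected a high barrier because no metal or Lewis acid would polarize the carbonyl group. It reasoned that the hydride would have to leave a neutral carbon for a carbonyl carbon with little activation. It thought that H1 would move easily in a soft channel between two oxygens. The forecaster concluded that O1-H1 would change before H9-C9. It judged that an alcohol and a ketone going to an aldehyde and another alcohol should be close to even in energy. The forecaster expected a central transition state from that. It also expected one saddle point with no intermediate, so that the path should run in one stage.

Now to the path itself, read from the alcohol and the ketone onward. What follows is electronic energy at B3LYP-D3(BJ)/def2-SVP in the gas phase, with each barrier counted from the complex of the two partners, wherever nothing else is named. Bond orders are Wiberg bond orders in the IAO basis.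

Where does the transition state lie? The transition state is reached at 42% of the stretch of the path in which the bonds change. The blind forecast that the transition state would be central holds: judged by how far the bond changes have come at the transition state, 49% on average (under 40% early, over 60% late), the transition state is central; the per cent of the stretch says where it lies on the way, which is another measure.

How high is the climb to it? It comes to a barrier of 36.0 kcal/mol at ωB97M-V/def2-TZVP//B3LYP-D3(BJ)/def2-SVP in the gas phase, in electronic energy, above the complex of the two partners, set beside a barrier of 31.3 kcal/mol at B3LYP-D3(BJ)/def2-SVP in the gas phase, in electronic energy, above the complex of the two partners. The blind forecast of 38.0 kcal/mol for the barrier in electronic energy above the complex of the two partners at B3LYP-D3(BJ)/def2-SVP in the gas phase proved 6.7 kcal/mol too high.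

Now look at H9 between C9 and C4, and at H1 between O1 and O2. Once 49% of the stretch of the path in which the bonds change lies behind, the electronic energy at B3LYP-D3(BJ)/def2-SVP in the gas phase has come to 27.7 kcal/mol above the complex of the two partners; H9-C4 measures 1.21 Å (bond order 0.64), H1-O2 measures 1.05 Å (0.61), H9-C9 measures 1.47 Å (0.28), O1-H1 measures 1.35 Å (0.26).

Do H9-C9 and O1-H1 change one after the other? The blind forecast that O1-H1 would change before H9-C9 along the path does not hold: along the path H9-C9 and O1-H1 change together. The forecast that the path would run in one stage holds: along the path the bonds change in one stage.

Look once more at the same four bonds, H9-C4, H1-O2, H9-C9 and O1-H1. Once 97% of the stretch of the path in which the bonds change lies behind, the electronic energy at B3LYP-D3(BJ)/def2-SVP in the gas phase has come to 12.5 kcal/mol above the complex of the two partners; H9-C4 measures 1.10 Å (bond order 0.87), H1-O2 measures 0.98 Å (0.78), H9-C9 measures 1.86 Å (0.06), O1-H1 measures 1.74 Å (0.09).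

At 97% of that stretch the path is not yet at its end: the energy there lies 8.7 kcal/mol above the minimum at the product end of the path. The calculation gives a reaction energy of 3.8 kcal/mol at B3LYP-D3(BJ)/def2-SVP in the gas phase, in electronic energy, between the minima at the two ends of the path.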